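Which bonds, named by their atom labels, have to be made and which have to be broken in this step: `[Cl:1][C:3][Cl:2].CCOC(=O)[CH:7]=[C:6](C)C>>CCOC(=O)[C@H:7]1[C@@:3]([Cl:1])([Cl:2])[C:6]1(C)C`?

The step drawn here, read from left to right, is an addition of a singlet carbene to an alkene (cyclopropanation).

Let us take the bonds one at a time. Two have to be made, C3-C7 and C3-C6, and both of them start from the same atom, C3. No bond breaks in the drawing. C7-C6, the double bond of the alkene, drops to a single bond.

Now look at the molecules, beginning on the left. The carbene is `[Cl:1][C:3][Cl:2]`. Its carbon, C3, carries Cl1 and Cl2 and has no other bond, and the drawing gives it no formal charge. The alkene is `CCOC(=O)[CH:7]=[C:6](C)C`, an ethyl ester. C7 carries one hydrogen and the ester group, joined through its carbonyl carbon. C6 carries two methyl groups and no hydrogen.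

On the right stands a single molecule, `CCOC(=O)[C@@H]1C(C)(C)C1(Cl)Cl`, a cyclopropane. Its three-membered ring consists of C3, C6 and C7. The ester group stands outside that ring. C3, with two bonds on the left, has four on the right: two to chlorine and two to ring carbons. No small molecule leaves: each atom on the left reappears on the right.

One set of geometries, optimised at B3LYP-D3(BJ)/def2-SVP, serves both levels; electronic energies in the gas phase are used throughout; each reaction energy is taken between the separate, relaxed molecules of the two sides. This step's reaction energy reads -58.8 kcal/mol at B3LYP/def2-SVP and -66.7 kcal/mol at B3LYP-D3(BJ)/def2-SVP; the shift is -7.9 kcal/mol. For this class (134 counted steps), the median shift is -4.2 kcal/mol and eight of ten fall between -7.1 kcal/mol and -3.4 kcal/mol; this step, one of those counted, lies under that span. As to a further step of the class, the class's rule gives that step's reaction energy at B3LYP-D3(BJ)/def2-SVP as the one at B3LYP/def2-SVP less 4.2 kcal/mol, give or take 2.9 kcal/mol, that span's farthest reach from its median; such a margin covers the move from one level to the other and says nothing of the error left at the second. Worked on this step, -58.8 kcal/mol less 4.2 kcal/mol makes -63.0 kcal/mol; at B3LYP-D3(BJ)/def2-SVP the calculation gives -66.7 kcal/mol, a gap of 3.7 kcal/mol, outside the margin.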